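At the reactant end two separate molecules lie side by side and nothing has yet been joined. One is the acetyl nitrile oxide `CC(=O)[C:1]#[N+:2][O-:3]`. Its reacting end is a chain of three atoms: C1, which carries the acetyl group, then N2 with a formal positive charge, then O3 with a formal negative charge. The other is the vinyl boronate `COB(OC)[CH:7]=[CH2:6]`. Its alkene has two unlike ends: C7 bears the boron with its two methoxy groups, and C6 is a plain methylene end.

The product is `COB(OC)[C@H:7]1[C:1](C(C)=O)=[N:2][O:3][CH2:6]1`, a ring of five atoms as drawn. Reading the labels around it tells what has to happen. C1-C7 forms and O3-C6 forms, so the boron-bearing carbon ends up next to the acetyl-bearing carbon, and the oxygen is tied to the methylene end. C1-N2 drops to a double bond, and C7-C6 drops to a single bond. At the transition state the reacting atoms C1, N2, O3, C6 and C7 make up a ring of five atoms.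

That leaves several things open. How high is the climb? Where on the way does the top lie? How far have the two new bonds come at each place along the way, and do the changes run in a single sweep or with a pause between?

Two conventions are needed for what comes next. For the energies, unless something else is named, an energy here is an electronic energy at B3LYP-D3(BJ)/def2-SVP in the gas phase, and a barrier is counted from the complex of the two partners. For the bonds, the bond orders are of Wiberg's kind, in the IAO basis.

Now walk along the path. The thing to watch near its start is the pair of gaps that must close, carbon to carbon and oxygen to carbon: at 1% of the stretch of the path in which the bonds change the electronic energy at B3LYP-D3(BJ)/def2-SVP in the gas phase is 6.9 kcal/mol above the complex of the two partners, with C1-C7 at 2.62 Å (bond order 0.05), O3-C6 at 2.73 Å (0.05).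

Where is the top? In the calculation the transition state lies at 29% of the stretch of the path in which the bonds change, and judged by how far the bond changes have come, the transition state is early.

Next look again at the same two contacts, this time past the top, to see what lengths and bond orders they have there. The computed path shows that at 51% of the stretch of the path in which the bonds change the electronic energy at B3LYP-D3(BJ)/def2-SVP in the gas phase is 5.2 kcal/mol above the complex of the two partners, with C1-C7 at 1.97 Å (bond order 0.55), O3-C6 at 2.25 Å (0.39).

Each new bond also has a marker of its own. C1-C7 is half changed at 47% of the stretch of the path in which the bonds change. O3-C6 is half changed at 58% of that stretch. As for a pause on the way, along the path the bonds change in one stage.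

What remains is the height of the climb itself. The path's own top corresponds to a 10.6 kcal/mol barrier in electronic energy above the complex of the two partners at B3LYP-D3(BJ)/def2-SVP in the gas phase. A second energy on the same geometries yields a 12.7 kcal/mol barrier in electronic energy above the complex of the two partners at ωB97M-V/def2-TZVP//B3LYP-D3(BJ)/def2-SVP in the gas phase.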